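Every bond survives this step, and the start and the end are drawn alike: the oxazolidinone ring with its acetamide arm, the benzene ring, the seven-membered ring fused to it, and the carbamate on the ring nitrogen all keep their atoms. You asked what it costs to turn that carbamate on its nitrogen. The molecule is `c1cc2C[CH2:1][N:4]([CH2:5]Cc2cc1N1C[C@H](CNC(C)=O)OC1=O)[C:6]([O:2][CH3:7])=[O:3]`, and its moving part is C6-N4, the bond from the ring nitrogen N4 to the carbonyl carbon C6. What happens here is a rotation about the carbon-nitrogen bond of a carbamate. C6 also holds the carbonyl oxygen O3 and the oxygen O2, which carries the methyl C7, while N4 holds the ring methylenes C1 and C5, each bonded to a further methylene before the benzene ring is reached. Both energies and geometries stem from a neural network potential named OrbMol v2.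

The forecaster saw a note on the starting form, the drawing and the kind of step, and no number. The forecaster reasoned that the electron pair on N4 fed into the C6-O3 carbonyl at the minimum, giving the axis partial double character and holding the nitrogen nearly flat. Turning the group broke that overlap, it argued, leaving N4 free to pucker and the axis free to relax toward a plain single bond. Oxygen O2 also donated into C6, which the forecaster took to put a carbamate below an amide, while a dialkyl nitrogen pushed the other way as a good donor. C1 and C5 were both unbranched methylene groups, which left little crowding to relieve or gain at the saddle. The oxazolidinone and acetamide arm were remote, so start and end were judged almost equal, and the gas phase was taken to trim the barrier a little. On those grounds it committed to figures for the barrier and for the axis at the saddle.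

Take the energies first. The measure is gas-phase electronic energy, from the starting form, unless said otherwise. The calculation finds a barrier of 15.0 kcal/mol in electronic energy and a free energy barrier of 15.0 kcal/mol at 298 K and one atmosphere (low modes treated after Grimme). The barrier comes from one initial conformer. The guess of 15.0 kcal/mol for the barrier in electronic energy met the computed value. End minus start comes to 0.1 kcal/mol in electronic energy, and the two count as level. In free energy at 298 K the end lies at 0.2 kcal/mol against the start. OrbMol v2 approximates ωB97M-V/def2-TZVPD.

Follow the axis next, then the atoms beside it. At the top of the barrier C6-N4 reads 1.42 Å; it is 1.36 Å in the starting form and 1.36 Å in the final form. For the axis at the saddle point the forecast was 1.44 Å, 0.02 Å too long. At the top of the barrier C6-O2 is 1.33 Å; it is 1.35 Å in the starting form and 1.35 Å in the final form. C6-O3 passes from 1.21 Å through 1.20 Å at the top of the barrier to 1.21 Å. The sum of the three bond angles at N4 reads about 335° at the top of the barrier, against 356° in the starting form and 355° in the final form. The departure from flat about O2-C6 is about 0° at all three points.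

Now read the turn itself through the two torsions about C6-N4. In the starting form the torsion O3-C6-N4-C1 is about 10°, at the top of the barrier 63°, in the final form about -165°. At the top of the barrier the torsion angle O3-C6-N4-C5 comes to -63°; it is about 165° in the starting form and about -10° in the final form. At the top of the barrier both groups on N4 lean toward O3, one on each face of the carbonyl plane. The side of O3 is held by C1 in the starting form and by C5 in the final form. Only one of the two ways over the top was calculated.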